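`O=[N+]([O-])c1cccc([C:7](=[O:2])/[CH:4]=[CH:8]\[O:3][SiH3:9])c1`

The bonds to be made and broken, O2-Si9 and O3-Si9, stand in the reaction `O=[N+]([O-])c1cccc([C:7](=[O:2])/[CH:4]=[CH:8]\[O:3][SiH3:9])c1>>O=[N+]([O-])c1cccc(/[C:7]([O:2][SiH3:9])=[CH:4]/[CH:8]=[O:3])c1`. The step drawn here, read from left to right, is a 1,5-shift of a silyl group between the two oxygens of a silyl enol ether of a 1,3-dicarbonyl compound.

The reactant `[O:2]=[C:7](/[CH:4]=[CH:8]\[O:3][SiH3:9])c1cccc([N+](=O)[O-])c1` has a three-carbon chain with a ketone at one end and a silyl enol ether at the other. C7 carries O2 as its carbonyl oxygen and is also bonded to an aromatic ring. C4, the central carbon of the chain, bears one hydrogen and is joined to C7 by a single bond and to C8 by a double bond. C8 bears one hydrogen and is bonded to O3, and O3 is bonded to Si9. The silicon carries three hydrogens and no carbon. As drawn, C7 and O3 stand cis across the double bond between C4 and C8.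

The product `[O:3]=[CH:8]/[CH:4]=[C:7](\[O:2][SiH3:9])c1cccc([N+](=O)[O-])c1` keeps the same carbon chain, with the functions of its two ends exchanged. C8 is now an aldehyde carbon with O3 as its carbonyl oxygen, and O2, still on C7, carries Si9. As drawn, O2 and C8 stand cis across the double bond between C7 and C4.

The chain connecting the two oxygens runs O2, C7, C4, C8, O3, five atoms counting both oxygens. Beside the two bonds at silicon, four bonds of this chain change in the same step. C7-C4 rises to a double bond, C8-O3 rises to a double bond, O2-C7 drops to a single bond, and C4-C8 drops to a single bond.

The two oxygens are not equivalent. O2 is bonded to the carbon that bears the aromatic ring, and O3 to the carbon that bears hydrogen. That aromatic ring, a benzene ring of six carbons, is the one substituent on the chain other than hydrogen and the silyl group. It carries a nitro group meta to the ring carbon bonded to C7. The formal charges of the molecule, plus on nitrogen and minus on one oxygen, belong to that nitro group, and O2, O3 and Si9 carry none as drawn.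

Energies are electronic, at B3LYP-D3(BJ)/def2-SVP in the gas phase, counted from the minimum at the reactant end of the path; how far a bond has come means the share made of its change in Wiberg bond order between the path's two ends. The barrier comes to 6.0 kcal/mol, the reaction energy to +1.2 kcal/mol. The saddle point in numbers: O2-Si9 1.91 Å (bond order 0.46) and O3-Si9 1.90 Å (bond order 0.47). On the mean the two forming and breaking bonds have come 50% of their way at the saddle point; the 31 steps of its class computed alike show a median of 50%, eight of ten between 49% and 50%: this step lies at the upper edge of that span, within a point of its end. Of these steps the half with a reaction energy of +0.7 kcal/mol or under has its saddle points at a median of 49%, the other half at 50%: within a point of each other: in this class the two halves do not part; this step is of the more uphill half. Its class beside two others computed alike, in the order of their median reaction energies; each gives that median and the median of how far the bonds have come at the saddle points: a 1,5-electrocyclisation of a C-vinyl nitrile ylide, 65 steps: -42.9 kcal/mol, 25%; a haloboration of an alkyne, boron and the halogen adding to one side over four centres, 31 steps: -13.0 kcal/mol, 41%; this step's class, 31 steps: +0.7 kcal/mol, 50%. A next step of this step's class has one point to allow for around the class's median: eight of ten or more of its steps keep within that.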